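The question is which bonds are made and which are lost in `C[C:4](F)=[C:8]=O.CC(C)[CH:6]=[O:9]>>CC(C)[C@@H:6]1[C@@:4](C)(F)[C:8](=O)[O:9]1`, and what each molecule brings to them.

As drawn, from left to right, this step is a [2+2] cycloaddition of a ketene with a carbonyl compound to a beta-lactone.

C4-C6 and C8-O9 have to be made: two bonds form, and neither has a counterpart on the reactant side. C4-C8 is drawn double in the ketene and drops to a single bond in the product. C6-O9, the double bond of the aldehyde, likewise drops to a single bond. No pair of atoms comes apart outright: what is lost in each of these two bonds is its second bond.

The left side holds two molecules. The ketene carries a fluorine and a methyl group on C4, and C8 is its central carbon. In the aldehyde, C6 is the carbonyl carbon and O9 the carbonyl oxygen, and C6 bears an isopropyl group and a hydrogen.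

The right side holds one molecule, the beta-lactone, and it contains a four-membered ring. C4-C6 is the new carbon-carbon bond of that ring, and C8-O9 its new carbon-oxygen bond, which makes O9, the aldehyde oxygen of the left side, the ring oxygen. C4 and C6 are stereocentres in the product, each drawn with a defined configuration; neither is a stereocentre in the reactants.

The class is one in which two molecules become one; a single level serves throughout, B3LYP-D3(BJ)/def2-SVP in the gas phase, for geometries and harmonic frequencies too; both reaction energies are taken between the separate, relaxed molecules of the two sides, the reactant side's energy being taken off the product side's. In electronic energy the reaction energy is -44.8 kcal/mol, with zero-point energy -40.2 kcal/mol: this step's correction comes to +4.6 kcal/mol. The correction is a change in zero-point energy, the energy that every vibration keeps even at absolute zero: two molecules end as one, so free motion has turned into further vibrations, and the product side holds more zero-point energy. Class aside, over 22,029 computed steps in which two molecules become one, none larger than 28 non-hydrogen atoms, the middle one of the corrections is +4.5 kcal/mol; four in five stay between +3.4 kcal/mol and +5.6 kcal/mol; for a similar step of a class not counted here: add 4.5 kcal/mol to its electronic reaction energy; margin 1.1 kcal/mol. That count is mostly of cycloadditions, though, and a whole class of any kind can lie outside its margin. The 383 steps counted for this class have their median correction at +4.8 kcal/mol, and four in five of the corrections lie between +4.2 kcal/mol and +5.2 kcal/mol; this step lies inside that range. The reaction energy with zero-point energy of a further step of this class is estimated by its electronic reaction energy plus 4.8 kcal/mol, the margin being 0.6 kcal/mol, that range's farthest reach from its median; it is the correction's spread that the margin measures: how accurate the reaction energy is at this level is another matter. For this step the coarser estimate is -40.3 kcal/mol, the computed value -40.2 kcal/mol: 0.1 kcal/mol away, inside the coarser rule's margin of 1.1 kcal/mol. The class's rule yields -44.8 kcal/mol plus 4.8 kcal/mol, that is -40.0 kcal/mol, and leaves 0.2 kcal/mol to the computed -40.2 kcal/mol: inside the class's margin of 0.6 kcal/mol; here the coarser rule comes nearer.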